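How close can someone come to the barrier and the transition state of this step with nothing but the drawn structures to go on?

Let us take it slowly, starting with what the forecaster had in hand. It was shown the reactants, the product, the bonds that change, the level and the medium. It was shown no energy, no length and no charge from the calculation. The step as drawn runs like this: `Cl/[CH:2]=[CH:1]/[CH:6]=[CH2:3].c1cncc(C[CH:5]=[O:4])c1>>Cl[C@@H:2]1[CH:1]=[CH:6][CH2:3][C@@H:5](Cc2cccnc2)[O:4]1`. The step drawn here, read from left to right, is a hetero-Diels-Alder reaction of a diene with a heterodienophile. Partner A is `[CH2:3]=[CH:6]/[CH:1]=[CH:2]/Cl`, which bears C1, C2, C3 and C6, and partner B is `[O:4]=[CH:5]Cc1cccnc1`, which bears O4 and C5.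

Read the labels with me. In partner A a chain of four carbons runs C2, C1, C6, C3. C1-C2 and C3-C6 are its double bonds, and C6-C1 is the single bond between them. Chlorine is attached to C2, and C3 is a plain methylene end. In partner B, C5 has a double bond to O4, one hydrogen and a methylene group leading to the pyridine ring. Two bonds form, C3-C5 and C2-O4, and they close a six-membered ring that contains O4. In the product C6-C1 rises to a double bond, while C1-C2, C3-C6 and C5-O4 each drop to a single bond. Anyone can read that much off the drawing, and everything beyond it has to be reasoned.

So what did the forecaster make of it? The forecaster judged a carbonyl to be a poor two-atom component for a diene with no strong donor, and it expected the barrier to stand clearly above that of an all-carbon counterpart. The forecaster reasoned that C5 was the electrophilic atom of the aldehyde and that C3 was the most nucleophilic carbon of the diene. It concluded that C3-C5 should run ahead of C2-O4. The forecaster pictured positive character spreading over C6, C1 and C2 as the carbon-carbon bond formed, with the chlorine sharing a lone pair into it. The oxygen should meanwhile carry alkoxide-like character until it reached C2, and C2-O4 should stay clearly the longer of the two. The forecaster concluded that the transition state would be central, neither very reactant-like nor product-like.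

Now to the calculation, beginning with the height of the climb. Unless something else is named, barriers are counted from the separated molecules and given in electronic energy, in the gas phase, at B3LYP-D3(BJ)/def2-TZVP//B3LYP-D3(BJ)/def2-SVP. A first value is a 17.1 kcal/mol barrier at B3LYP-D3(BJ)/def2-SVP in the gas phase, in electronic energy, above the separated molecules. The second value is a 21.0 kcal/mol barrier at B3LYP-D3(BJ)/def2-TZVP//B3LYP-D3(BJ)/def2-SVP in the gas phase, in electronic energy, above the separated molecules. The blind forecast of 27.0 kcal/mol for the barrier in electronic energy above the separated molecules at B3LYP-D3(BJ)/def2-TZVP//B3LYP-D3(BJ)/def2-SVP in the gas phase proved 6.0 kcal/mol too high. Across the whole step the calculation finds a -27.0 kcal/mol reaction energy at B3LYP-D3(BJ)/def2-TZVP//B3LYP-D3(BJ)/def2-SVP in the gas phase, in electronic energy, between the separate, relaxed molecules of the two sides.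

What does reaching the saddle point cost each molecule? The electronic distortion energy of partner B at B3LYP-D3(BJ)/def2-SVP in the gas phase, 15.9 kcal/mol, is smaller than that of partner A, 25.9 kcal/mol. Set against that distortion stands an electronic interaction energy of -24.8 kcal/mol between the two distorted partners at the transition state at B3LYP-D3(BJ)/def2-SVP in the gas phase. For the frontier orbitals, the gap from the HOMO of partner A to the LUMO of partner B at B3LYP-D3(BJ)/def2-SVP, 5.4 eV, is smaller than the gap from the HOMO of partner B to the LUMO of partner A at B3LYP-D3(BJ)/def2-SVP, 5.7 eV.

Next, look at the two new bonds at the saddle point. The optimised structure has C3-C5 at 2.00 Å at the transition state. The forecast of 2.02 Å for C3-C5 proved 0.02 Å too long, which counts as a hit. The oxygen end of the ring closure shows C2-O4 at 2.08 Å. The forecast of 2.40 Å for C2-O4 proved 0.32 Å too long. For scale, the finished ring has C3-C5 at 1.53 Å at the product end of the path and C2-O4 at 1.37 Å.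

How far have the bonds come by the saddle point? The charges are IAO charges and the bond orders are of Wiberg's kind, in the IAO basis, at B3LYP-D3(BJ)/def2-SVP. Along the old diene chain the transition state has C6-C1 with a bond order of 1.43 at the transition state, C3-C6 with a bond order of 1.39 and C1-C2 with a bond order of 1.43. The carbonyl unit shows C5-O4 with a bond order of 1.43. The bond order of C3-C5 at the transition state, 0.50, is larger than that of C2-O4, 0.32. C3-C5 has made 50% of its change in bond order at the transition state, and C2-O4 has made 30% of its change in bond order. On average the two forming bonds stand at 40% of their change in bond order, alongside a synchronicity of 0.75 at the transition state. The blind forecast that the transition state would be central holds: this is a central transition state. With the geometries unchanged, a better level, ωB97M-V/def2-TZVP, gives this step a barrier of 22.6 kcal/mol and a reaction energy of -34.0 kcal/mol.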